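In the ring of `C[c:6]1oc(=O)[cH:8][cH:7][cH:4]1`, C6 carries a methyl group and is bonded to the ring oxygen, while C8 stands next to the carbonyl carbon. In `CO[C:9]#[CH:3]`, C9 carries the methoxy group and C3 carries a hydrogen. The step as drawn is `C[c:6]1oc(=O)[cH:8][cH:7][cH:4]1.CO[C:9]#[CH:3]>>CO[C:9]1=[CH:3][C@H:8]2C(=O)O[C@:6]1(C)[CH:4]=[CH:7]2`. As drawn, from left to right, this step is a Diels-Alder reaction of a 2-pyrone with an alkyne. Two bonds form, C8-C3 and C6-C9. The carbon with the methoxy group thus becomes bonded to the carbon with the methyl group, and the alkyne carbon with the hydrogen becomes bonded to the ring carbon next to the carbonyl group. The product has one double bond between C4 and C7 and another between C3 and C9, and the ring oxygen and the carbonyl carbon remain bonded to each other.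

How high is the saddle point between these two ends, and which number deserves the word barrier? Which kind of energy is meant, and from which starting point is it counted? As the reference for what comes next, barriers are counted from the separated molecules; unless something else is named they are given in electronic energy, in the gas phase, at ωB97M-V/def2-TZVP//B3LYP-D3(BJ)/def2-SVP. On this footing the step has a 22.8 kcal/mol barrier in electronic energy above the separated molecules at ωB97M-V/def2-TZVP//B3LYP-D3(BJ)/def2-SVP in the gas phase.

The bare electronic energy is only the first kind of energy in a series. Zero-point energy comes next, and the step then shows a 23.6 kcal/mol barrier in electronic energy with zero-point energy above the separated molecules at ωB97M-V/def2-TZVP//B3LYP-D3(BJ)/def2-SVP in the gas phase. Enthalpy brings a 23.0 kcal/mol barrier in enthalpy above the separated molecules at ωB97M-V/def2-TZVP//B3LYP-D3(BJ)/def2-SVP in the gas phase. The free energy brings a 36.5 kcal/mol barrier in free energy (harmonic, 1 atm) above the separated molecules at ωB97M-V/def2-TZVP//B3LYP-D3(BJ)/def2-SVP in the gas phase. For the geometry level the same move has its own figure: going from electronic energy to free energy (harmonic, 1 atm) at B3LYP-D3(BJ)/def2-SVP in the gas phase raises the barrier, counted from the separated molecules, by 13.7 kcal/mol.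

The treatment of low modes after Grimme gives each vibration an entropy between that of a harmonic oscillator and that of a free rotor, with softer vibrations closer to the rotor, while zero-point energy and enthalpy stay harmonic. This treatment brings a 36.9 kcal/mol barrier in free energy (low modes after Grimme, 1 atm) above the separated molecules at ωB97M-V/def2-TZVP//B3LYP-D3(BJ)/def2-SVP in the gas phase. A change of standard state brings a 34.7 kcal/mol barrier in free energy (harmonic, 1 M) above the separated molecules at ωB97M-V/def2-TZVP//B3LYP-D3(BJ)/def2-SVP in the gas phase. The same change under the Grimme treatment brings a 35.0 kcal/mol barrier in free energy (low modes after Grimme, 1 M) above the separated molecules at ωB97M-V/def2-TZVP//B3LYP-D3(BJ)/def2-SVP in the gas phase.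

Every figure so far starts from the separated molecules. The two molecules can also meet in a complex at the reactant end of the path, and that minimum offers a second zero. From there the step has a 29.6 kcal/mol barrier in electronic energy above the complex of the two partners at ωB97M-V/def2-TZVP//B3LYP-D3(BJ)/def2-SVP in the gas phase. The corresponding free-energy figure is a 32.1 kcal/mol barrier in free energy (harmonic, 1 atm) above the complex of the two partners at ωB97M-V/def2-TZVP//B3LYP-D3(BJ)/def2-SVP in the gas phase. How far apart do the two zeros lie at the geometry level? Counted from the complex of the two partners the barrier in electronic energy at B3LYP-D3(BJ)/def2-SVP in the gas phase is 9.1 kcal/mol higher than counted from the separated molecules. The depth of the complex is no sharp number here: in a double-zeta basis close partners borrow each other's basis functions, and that lowers both the complex and the transition state by a few kcal/mol against the separated molecules.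

The path ends at `COC1=C[C@@H]2C=C[C@@]1(C)OC2=O`. The step has a -35.6 kcal/mol reaction energy in electronic energy between the minima at the two ends of the path at B3LYP-D3(BJ)/def2-SVP in the gas phase. The path shows a -41.0 kcal/mol reaction energy in electronic energy between the minima at the two ends of the path at ωB97M-V/def2-TZVP//B3LYP-D3(BJ)/def2-SVP in the gas phase.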